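How high is the barrier for `CC[C:9](O)([OH:2])[C:1]1(C)[NH:7][CH2:5]1>>C[C:1](=[NH:7])[CH3:5].CC[C:9](O)=[O:2]`, and what does its transition state look like?

The forecaster who took up this step could see the structures, the bonds that change, the level and the medium, and it had no number of the calculation in front of it. Let us start where it started, with the drawing. C9 carries an ethyl group and two hydroxyl groups, and one of those hydroxyl groups is O2 with its hydrogen H2. C9 is joined to C1, a ring carbon that also bears a methyl group. The ring has three atoms: C1, N7 and C5. On the way to the products one bond forms, C5-H2, and three break: O2-H2, C9-C1 and C5-N7. C9-O2 rises to a double bond, and C1-N7 rises to a double bond. C9 ends up in a carboxylic acid and C1 in an imine. The reacting atoms form a ring of six atoms at the transition state.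

The forecaster reasoned that the small ring should make breaking C5-N7 cheap. It reasoned that the two oxygens on C9 should make forming the carbonyl strongly favourable. The forecaster argued that both effects should push the barrier down. It thought that a saturated carbon should be a poor proton acceptor and should keep the barrier up. It thought that the full single bond C9-C1 should add to the barrier as well. The forecaster concluded that the barrier should lie above simple tautomerizations and below unassisted carbon-carbon homolysis. At the saddle point it expected C5-N7 to be stretched. It expected C9-C1 to be somewhat longer still, with the developing carbonyl and imine driving that cleavage. The forecaster reasoned that the step should release much energy through ring opening and carbonyl formation. It also reasoned that the hydrogen transfer to carbon should demand considerable reorganization. The forecaster concluded that the transition state should be central rather than clearly early or late.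

Now to the calculation. What follows is electronic energy at ωB97M-V/def2-TZVP on geometries from B3LYP-D3(BJ)/def2-SVP in the gas phase wherever nothing else is named, with each barrier counted from the minimum at the reactant end of the path. For the climb of this step in the calculation, keeping the structures of the saddle point and of the minima on both sides as B3LYP-D3(BJ)/def2-SVP gave them, the barrier in electronic energy above the minimum at the reactant end of the path in the gas phase is 67.1 kcal/mol at B3LYP-D3(BJ)/def2-SVP, 80.8 kcal/mol at M06-2X/def2-TZVP and 77.3 kcal/mol at ωB97M-V/def2-TZVP. The blind forecast of 34.0 kcal/mol for the barrier in electronic energy above the minimum at the reactant end of the path at ωB97M-V/def2-TZVP//B3LYP-D3(BJ)/def2-SVP in the gas phase lies 43.3 kcal/mol under the calculated value. Across the whole path, the calculation arrives at a reaction energy in electronic energy between the minima at the two ends of the path at ωB97M-V/def2-TZVP//B3LYP-D3(BJ)/def2-SVP in the gas phase that comes to -29.9 kcal/mol.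

Next comes the geometry, beginning with the link between the two carbons. The optimised structures have C9-C1 at 1.55 Å at the reactant end of the path and C9-C1 at 1.78 Å at the transition state. The forecast of 2.10 Å for C9-C1 is 0.32 Å longer than the calculated value. In the ring, the structures have C5-N7 at 1.46 Å at the reactant end of the path and C5-N7 at 2.12 Å at the transition state. The forecast of 1.98 Å for C5-N7 is 0.14 Å shorter than the calculated value and counts as a hit. The moving hydrogen begins with O2-H2 at 0.97 Å at the reactant end of the path. The saddle point has O2-H2 at 1.28 Å at the transition state and C5-H2 at 1.32 Å. The path ends with C5-H2 at 1.10 Å at the product end of the path.

How far have the bonds come at that saddle point? By bond order is meant the Wiberg bond order in the IAO basis, by charge the IAO charge, at B3LYP-D3(BJ)/def2-SVP. Around H2 the structure carries a bond order of 0.40 for O2-H2 at the transition state and a bond order of 0.48 for C5-H2. Between the heavy atoms that part company it carries a bond order of 0.62 for C9-C1 and a bond order of 0.39 for C5-N7. The carbonyl and imine bonds carry a bond order of 1.22 for C9-O2 and a bond order of 1.39 for C1-N7. For the charges, take C5 at both points: the path starts with C5 with a charge of -0.19 e at the reactant end of the path and the saddle point has C5 with a charge of -0.34 e at the transition state. The moving hydrogen appears as H2 with a charge of 0.34 e at the reactant end of the path and H2 with a charge of 0.24 e at the transition state.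

Put as progress, around H2 C5-H2 stands at 51% of its change in bond order, and O2-H2 stands at 54% of its change in bond order. Among the heavy atoms, C9-C1 stands at 33% of its change in bond order, and C5-N7 stands at 62% of its change in bond order. The four forming and breaking bonds have made 50% of their change in bond order on average. The blind forecast that the transition state would be central holds: this is a central transition state.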